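As drawn, `[O:7]=[CH:3][NH:1][CH2:5][C:9]#[CH:8]` is a chain. The formyl carbon C3 carries the oxygen O7 and the nitrogen N1, and N1 bears one hydrogen and the methylene carbon C5. C5 is joined in turn to C9, the inner carbon of an alkyne whose outer carbon C8 carries a hydrogen. In the product `[H]/[N:1]=[CH:3]/[O:7][C:9]1=[CH:8][CH2:5]1` the same atoms are linked differently. O7 now sits on C9, and C5, C8 and C9 make up a ring of three carbons with a double bond between C9 and C8. N1 keeps its hydrogen and is doubly bonded to C3. Three connections must therefore be redrawn: N1-C5 breaks, O7-C9 forms, and C5-C8 forms. Around them C3-N1 rises to a double bond and O7-C3 drops to a single bond. At the saddle point the reacting atoms form a ring of six atoms.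

What would one expect from the structures alone? The forecaster reasoned that a nitrogen-carbon bond of an amide must be cleaved while a small ring is built, and it expected a costly climb on that account. The forecaster pictured the oxygen as the attacking atom, which should swing toward the inner alkyne carbon at the outset. It thought that only then would the nitrogen-carbon bond loosen, with the methylene carbon expected to close onto the outer alkyne carbon at the end. The forecaster inferred that a single saddle point would be crossed in two stages. The forecaster judged the product to be much the poorer in energy, so the transition state should lie late.

To follow the path, two conventions are needed. For the bonds, charges are IAO charges and bond orders are Wiberg bond orders in the IAO basis. For the energies, what follows is electronic energy at B3LYP-D3(BJ)/def2-SVP in the gas phase wherever nothing else is named, with each barrier counted from the minimum at the reactant end of the path.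

A good place to look at all three connections at once is the middle of the stretch, where O7 stands close to C9 and C5 lies between N1 and C8: 52% into the stretch of the path in which the bonds change, the electronic energy at B3LYP-D3(BJ)/def2-SVP in the gas phase stands at 78.2 kcal/mol above the minimum at the reactant end of the path; C5-C8 is 2.28 Å long (bond order 0.28), O7-C9 is 1.54 Å long (0.69), N1-C5 is 1.96 Å long (0.51). The top of the profile comes soon afterwards, and the transition state lies at 59% of the stretch of the path in which the bonds change. The calculation finds a barrier in electronic energy above the minimum at the reactant end of the path at B3LYP-D3(BJ)/def2-SVP in the gas phase that comes to 79.6 kcal/mol. On the same geometries a second functional with a triple-zeta basis yields a barrier in electronic energy above the minimum at the reactant end of the path at ωB97M-V/def2-TZVP//B3LYP-D3(BJ)/def2-SVP in the gas phase that comes to 83.1 kcal/mol. As to the height, the blind forecast of 70.0 kcal/mol for the barrier in electronic energy above the minimum at the reactant end of the path at B3LYP-D3(BJ)/def2-SVP in the gas phase lies 9.6 kcal/mol under the calculated value.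

How do the two new bonds stand relative to one another? O7-C9 is half changed at 35% of the stretch of the path in which the bonds change, and C5-C8 is half changed at 63% of that stretch. On the sequence: the blind forecast that O7-C9 would change before C5-C8 along the path holds: along the path O7-C9 changes before C5-C8. The forecast that the path would run in two stages does not hold: the path has a single stage. Concerning the place of the saddle point, the forecast that the transition state would be late does not hold: judged by how far the bond changes have come, the transition state is central.

What remains is the product end of the stretch, where the thing to look at is the three-membered ring and the distance of C5 from the nitrogen that it has left: 97% into the stretch of the path in which the bonds change, the electronic energy at B3LYP-D3(BJ)/def2-SVP in the gas phase stands at 57.1 kcal/mol above the minimum at the reactant end of the path; C5-C8 is 1.82 Å long (bond order 0.85), O7-C9 is 1.36 Å long (0.97), N1-C5 is 2.48 Å long (0.03).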